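Student: For the step `O=c1o[cH:7][cH:3][cH:2][cH:4]1.O=[N+]([O-])/[CH:9]=[CH:8]/C1CC1>>O=C1O[C@@H:7]2[CH:3]=[CH:2][C@H:4]1[C@@H:9]([N+](=O)[O-])[C@@H:8]2C1CC1`, how high is the barrier, and what does the transition state look like?

Tutor: Let us go slowly, and begin where the forecaster began, with the structures alone. On seeing them, the forecaster reasoned that the ring would serve as the four-carbon part of the step, with C7 and C4 as its two ends. It reasoned that C8 and C9 would be the two-carbon part. It thought that the ring would have to give up some stabilisation of its own, which should raise the cost of the step. It reasoned that the nitro group on C9 would polarise the alkene strongly, and that this polarisation should help the two molecules react. The forecaster judged that these two effects would balance into one figure for the climb above the complex.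

The same polarisation should decide how the two new bonds compare. The forecaster mistakenly reasoned that the ring oxygen would send electron density to C7, so that C7 would be the nucleophilic end, when in fact donation from that oxygen makes the far end, C4, the nucleophilic one. It argued that the nitro group would draw density out of C8, which would make C8 the electrophilic end. It concluded that C7-C8 should be the tighter bond at the transition state, while C4-C9 should stay clearly longer. The forecaster assumed that the overall bonding would stand roughly midway between reactants and product.

Now let us look at the step itself. The step drawn here, read from left to right, is a Diels-Alder reaction of a 2-pyrone with an alkene. Partner A is `O=c1[cH:4][cH:2][cH:3][cH:7]o1`, which bears C2, C3, C4 and C7, and partner B is `O=[N+]([O-])/[CH:9]=[CH:8]/C1CC1`, which bears C8 and C9. Look at the drawing again: C7 carries the ring oxygen, and C4 is joined to the carbonyl carbon. C9 carries the nitro group, and C8 carries the cyclopropyl group. Two bonds form, C4-C9 and C7-C8. C9-C8 drops to a single bond, and C2-C3 rises to a double bond.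

Energies are next, so we need their convention: barriers are counted from the complex of the two partners; unless something else is named they are given in electronic energy, in the gas phase, at ωB97M-V/def2-TZVP//B3LYP-D3(BJ)/def2-SVP. Start with the cost of reshaping: it takes 24.3 kcal/mol of electronic energy to distort partner A into its transition-state shape at B3LYP-D3(BJ)/def2-SVP in the gas phase. Likewise, it takes 16.3 kcal/mol of electronic energy to distort partner B into its transition-state shape at B3LYP-D3(BJ)/def2-SVP in the gas phase. Against these stands an electronic interaction energy of -25.5 kcal/mol between the two distorted partners at the transition state at B3LYP-D3(BJ)/def2-SVP in the gas phase. A first figure for the climb is a barrier in electronic energy above the separated molecules at B3LYP-D3(BJ)/def2-SVP in the gas phase that comes to 15.0 kcal/mol. The height you asked about is a barrier in electronic energy above the complex of the two partners at ωB97M-V/def2-TZVP//B3LYP-D3(BJ)/def2-SVP in the gas phase that comes to 27.6 kcal/mol. The blind forecast of 22.0 kcal/mol for the barrier in electronic energy above the complex of the two partners at ωB97M-V/def2-TZVP//B3LYP-D3(BJ)/def2-SVP in the gas phase came out 5.6 kcal/mol too low. Across the step as a whole there is a reaction energy in electronic energy between the minima at the two ends of the path at ωB97M-V/def2-TZVP//B3LYP-D3(BJ)/def2-SVP in the gas phase that comes to -21.0 kcal/mol.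

Now for the geometry. The path has a single stage. For scale, the finished bonds show C4-C9 measuring 1.55 Å at the product end of the path and C7-C8 measuring 1.55 Å. At the saddle point, the optimised structure has C4-C9 measuring 2.23 Å at the transition state. The forecast of 2.60 Å for C4-C9 came out 0.37 Å too long. The other new bond appears with C7-C8 measuring 2.09 Å. The forecast of 2.12 Å for C7-C8 came out 0.03 Å too long, which counts as a hit.

That leaves the look of the transition state as a whole, and for this we read the bonds themselves. The bond orders are of Wiberg's kind, in the IAO basis and the charges are IAO charges, at B3LYP-D3(BJ)/def2-SVP. Around the ring, the calculation shows a bond order of 1.49 for C2-C3 at the transition state, a bond order of 1.36 for C4-C2 and a bond order of 1.32 for C3-C7. The alkene carbons have a bond order of 1.35 for C9-C8. Between the two molecules stand a bond order of 0.36 for C4-C9 and a bond order of 0.45 for C7-C8. The two forming bonds have made 42% of their change in bond order on average. The blind forecast that the transition state would be central holds: this is a central transition state.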